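`O=C1CC[N+:1](=[CH2:3])[N-:8]1.Br[C:6]#[CH:2]`

What stays the same in both reactions is the ring partner, `O=C1CC[N+:1](=[CH2:3])[N-:8]1`: a five-membered ring with a carbonyl, a positive N1 carrying the methylene end C3, and a negative N8. It meets a carbon-carbon triple bond in both cases, and the end of that triple bond called C2 carries a hydrogen each time. Drawn for the bromo member, the reaction is `O=C1CC[N+:1](=[CH2:3])[N-:8]1.Br[C:6]#[CH:2]>>O=C1CC[N:1]2[CH2:3][CH:2]=[C:6](Br)[N:8]12`. Two bonds form, C3-C2 and N8-C6, and a new ring closes onto the old one through N1 and N8. C3-N1 drops to a single bond, and the triple bond between C2 and C6 ends as a double bond in the product.

The one difference is the group on C6: a bromine atom in `[CH:2]#[C:6]Br`, a methoxymethyl group in `[CH:2]#[C:6]COC`. The group sits right on an atom that gains a bond: C6 is the carbon end of N8-C6. C2, its neighbour, takes up C3-C2. Before choosing a partner, I want to know three things. How high is the barrier with each group? Does anything change at the transition state around C6? And where does each step end?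

Unless something else is named, an energy here is an electronic energy at ωB97M-V/def2-TZVP on geometries from B3LYP-D3(BJ)/def2-SVP in the gas phase and a barrier is counted from the separated molecules. On the barrier itself, the calculation says that from the methoxymethyl member to the bromo member the barrier in electronic energy above the separated molecules at ωB97M-V/def2-TZVP//B3LYP-D3(BJ)/def2-SVP in the gas phase goes up by 2.4 kcal/mol, from 7.5 kcal/mol to 9.9 kcal/mol.

Now the two transition states, side by side. The bond orders are of Wiberg's kind, in the IAO basis and the charges are IAO charges, at B3LYP-D3(BJ)/def2-SVP. In the calculation, the transition state is early in both members. The bond to ask about next is N8-C6, the one that ends on the changed carbon, and then C3-C2, at the other end of the forming ring. How far has each come in the two members, and what charge sits on the atoms they join? Here the two members are about the same in the share of its change in bond order that C3-C2 has made, the share of its change in bond order that N8-C6 has made, the charge on C3, the charge on N8 and the charge on C2, all at the transition state.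

Then C6 itself, the carbon carrying the changed group: what charge sits there? The charge on C6 at the transition state of the bromo member, -0.15 e, is more negative than that at the transition state of the methoxymethyl member, 0.00 e.

As for where each step ends, the bromo member gives `O=C1CCN2CC=C(Br)N12` and the methoxymethyl member gives `COCC1=CCN2CCC(=O)N12`. Setting the two side by side, the reaction energy in electronic energy between the separate, relaxed molecules of the two sides at ωB97M-V/def2-TZVP//B3LYP-D3(BJ)/def2-SVP in the gas phase for the methoxymethyl member, -60.5 kcal/mol, and that for the bromo member, -60.6 kcal/mol, are about the same.

A second look at the two barriers comes from the calculation that made the geometries: the barrier in electronic energy above the separated molecules at B3LYP-D3(BJ)/def2-SVP in the gas phase for the bromo member, 5.5 kcal/mol, is higher than that for the methoxymethyl member, 2.7 kcal/mol.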